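Which bonds have to be made and broken in `CCOc1ccc([C:3]2=[CH:1][C:8](=[O:7])[C:10](=[O:6])[O:4]2)cc1>>CCOc1ccc([C:3]([CH:1]=[C:8]=[O:7])=[O:4])cc1.[C-:10]#[O+:6]`?

The step drawn here, read from left to right, is a loss of carbon monoxide from a furan-2,3-dione to an alpha-oxoketene.

What does the reactant hold? Its reacting part is a five-membered ring of O4, C3, C1, C8 and C10. O4 joins C3 to C10. C3 and C1 share the ring's carbon-carbon double bond. C8 bears the carbonyl oxygen O7, and its neighbour C10 bears the carbonyl oxygen O6. C1 carries one hydrogen, and C3 carries a phenyl ring with an ethoxy group para to the point of attachment.

Which bonds are lost? Two break, O4-C10 and C10-C8, and both end at C10. That atom then has O6 as its one neighbour, so it departs from the ring with O6 as carbon monoxide. C10-O6 rises to a triple bond, and the structure as drawn carries a formal negative charge on C10 and a formal positive charge on O6. No bond forms between atoms that were apart in the reactant.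

What becomes of the four ring atoms left behind? The five-membered ring is gone, and they make up an open chain. O4-C3 rises to a double bond, which gives a ketone at C3, and C3 keeps the phenyl ring. C1-C3 drops to a single bond. C8-C1 rises to a double bond, and C8, with O7 on it, is now the ketene carbon. C1 keeps its hydrogen and stands between C3 and C8.

Gas phase, electronic energies, barriers from the reactant at its lowest located minimum; the geometries come from B3LYP-D3(BJ)/def2-SVP.

The barrier of this step: 29.3 kcal/mol at B3LYP-D3(BJ)/def2-SVP; 28.8 kcal/mol at ωB97M-V/def2-TZVP; the move, -0.5 kcal/mol.

Of its class 219 steps are computed alike: for them that move has a median of -0.5 kcal/mol, and eight of ten lie between -2.4 kcal/mol and +0.3 kcal/mol: this step lies inside that span.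

A small median move, -0.5 kcal/mol: on a next step of this class computed alike allow for 1.9 kcal/mol around the barrier at B3LYP-D3(BJ)/def2-SVP with the median added: so near the sum came to the barrier at ωB97M-V/def2-TZVP in eight of ten or more of these steps.

For this step too the sum came within the allowance: 28.8 kcal/mol, 0.0 kcal/mol from its barrier at ωB97M-V/def2-TZVP.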